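`C/[N:7]=[CH:6]/[CH:8]=[C:3](/C1CCC1)[O:9][C:4](C)=O>>C[N:7](/[CH:6]=[CH:8]\[C:3](C1CCC1)=[O:9])[C:4](C)=O`

`C/[N:7]=[CH:6]/[CH:8]=[C:3](/c1cccc(F)c1)[O:9][C:4](C)=O>>C[N:7](/[CH:6]=[CH:8]\[C:3](c1cccc(F)c1)=[O:9])[C:4](C)=O`

Taken from left to right as drawn, each of the two reactions is a 1,5-shift of an acyl group from oxygen to nitrogen.

The cyclobutyl member and the 3-fluorophenyl member share one open chain of labelled atoms, N7, C6, C8, C3 and O9, and one acetyl group, whose carbonyl carbon is C4. On the left-hand side of each reaction, N7 bears a methyl group and is double-bonded to C6, C6 is singly bonded to C8, C8 is double-bonded to C3, and C3 bears O9, which holds the acetyl group through C4. On the right-hand side stands the isomer with the acetyl group on N7 and with O9 as a carbonyl oxygen on C3. The right-hand side has the new bond N7-C4, and O9-C4 is lost. C6-C8 rises to a double bond and C3-O9 rises to a double bond, while N7-C6 drops to a single bond and C8-C3 drops to a single bond. The one group changed from one member to the other is the group on C3: a cyclobutyl ring in the cyclobutyl member, a 3-fluorophenyl ring in the 3-fluorophenyl member. On both sides it is bonded through one ring carbon directly to C3, an atom whose bonds change. On the left-hand side O9 alone separates C3 from C4; on the right-hand side C8, C6 and N7 separate them. The fluorine atom of the 3-fluorophenyl member sits on the ring, meta to the ring carbon bonded to C3.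

Both reaction energies are defined alike: the difference between the reactant and the product, each at its lowest located minimum, with the left-hand side subtracted; what is compared throughout is the reaction energy at B3LYP-D3(BJ)/def2-SVP in the gas phase; reactants and products keep the structures optimised at B3LYP-D3(BJ)/def2-SVP, where their harmonic frequencies are computed as well; lower means further towards the negative; at 1.0 kcal/mol or less apart, two reaction energies are too close to call; each free energy is that of ideal gases at 1 atm and 298.15 K.

The cyclobutyl member has a reaction energy of -11.8 kcal/mol in electronic energy, the 3-fluorophenyl member one of -12.4 kcal/mol; with a difference of 0.6 kcal/mol no lower member is named.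

The reaction energies in free energy are -11.1 kcal/mol (the cyclobutyl member) and -10.0 kcal/mol (the 3-fluorophenyl member); the difference comes to 1.1 kcal/mol, and the lower value belongs to the cyclobutyl member.

The 3-fluorophenyl member's reaction energy less the cyclobutyl member's equals the energy of an exchange on paper, in which the 3-fluorophenyl member's reaction runs forwards and the cyclobutyl member's backwards.

As the kind of energy changes, the cyclobutyl member's reaction energy shifts by +0.7 kcal/mol, the 3-fluorophenyl member's by +2.4 kcal/mol; that takes the difference from -0.6 kcal/mol to +1.1 kcal/mol: a change of 1.7 kcal/mol.

The count for this class covers 168 pairs built from 147 reactions: the median shift of a reaction energy is 1.5 kcal/mol in size, the median change of a difference 0.6 kcal/mol; eight in ten differences change by 1.1 kcal/mol or less; for the 107 pairs that can be ranked in electronic energy, the ranking in free energy is the same in 98, reversed in none and too close to call in 9; the pairs counted for the class include this pair.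

For one more pair from the class, no correction is applied: the difference in electronic energy is taken over in free energy, and eight times out of ten that misses by 1.1 kcal/mol or less; in 98 of the 107 ranked pairs the lower member stays the same; one reaction energy alone shifts by 1.5 kcal/mol in the median, at least double the 0.6 kcal/mol of a difference; the counts compare one setting with the other and give no verdict on the harmonic treatment.

The rule, applied to this pair, misses by 1.7 kcal/mol, outside the 1.1 kcal/mol allowed; and a ranking is possible in free energy (the cyclobutyl member lower) but not in electronic energy.

How often such an estimate holds was counted on some computed cases of the class; for further cases it may hold less often.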